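`Clc1ccccc1[C:6](/[CH:5]=[CH:4]\[CH:9]=[CH2:3])=[CH2:1]>>Clc1ccccc1[C:6]1=[CH:5][CH:4]=[CH:9][CH2:3][CH2:1]1`

`c1ccc(O[C:6](/[CH:5]=[CH:4]\[CH:9]=[CH2:3])=[CH2:1])cc1>>c1ccc(O[C:6]2=[CH:5][CH:4]=[CH:9][CH2:3][CH2:1]2)cc1`

The two reactions drawn here belong to one class: read from left to right, each is a 6 pi electrocyclic ring closure.

Common to the 2-chlorophenyl member and the phenoxy member is an open chain of six carbon atoms, C1, C6, C5, C4, C9 and C3, ending in a methylene group at each terminus, C1 and C3. In each reactant the drawn double bonds are C6-C1, C4-C5 and C3-C9, joined by the single bonds C5-C6 and C9-C4, and C4-C5 is drawn cis, with C6 and C9 on one side. The ring closes when the two chain ends join: C3-C1 forms as a new single bond, and no bond breaks. In the same step C6-C1, C4-C5 and C3-C9 each drop to a single bond, and C5-C6 and C9-C4 each rise to a double bond. The one group changed stands on C6, an atom that gains no new neighbour and lies next to C1, one end of the forming bond. In the 2-chlorophenyl member, C6 carries a benzene ring directly, with chlorine on the ring carbon adjacent to the point of attachment. In the phenoxy member, an oxygen atom links C6 to an unsubstituted phenyl ring. Each product is a cyclohexadiene, a six-membered carbon ring with the changed group on a ring double bond.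

Gaps of 1.0 kcal/mol or less are left uncalled; for either member a barrier is the height above the reactant at its lowest located minimum; both media use one set of geometries, optimised in the gas phase; electronic energy and the level B3LYP-D3(BJ)/def2-SVP apply to every barrier here. In the gas phase the calculation gives 25.6 kcal/mol for the 2-chlorophenyl member and 26.9 kcal/mol for the phenoxy member; the 2-chlorophenyl member's is the lower by 1.3 kcal/mol. In a conductor-like polarizable continuum model of acetonitrile, the 2-chlorophenyl member has a barrier of 26.0 kcal/mol and the phenoxy member one of 26.7 kcal/mol: the two lie 0.7 kcal/mol apart, too close to call. The 2-chlorophenyl member's barrier moves by +0.4 kcal/mol from the gas phase to the conductor-like model of acetonitrile, the phenoxy member's by -0.2 kcal/mol; the gap, the phenoxy member's barrier less the 2-chlorophenyl member's, goes from +1.3 kcal/mol to +0.7 kcal/mol: a move of 0.6 kcal/mol. Among 108 counted pairs that 88 reactions of the class form, a single barrier moves by a median of 0.2 kcal/mol, the gap of a pair by a median of 0.2 kcal/mol, signs left aside; eight of ten gaps stay within 0.5 kcal/mol; where the gap is called in the gas phase, in 74 pairs, the order holds in the conductor-like model of acetonitrile in 67, turns in none and is too close to call in 7; the count takes in this pair too. Where a further pair of the class comes in, the gap in the gas phase carries over to the conductor-like model of acetonitrile as it is, within 0.5 kcal/mol in eight cases of ten; a barrier by itself moves by 0.2 kcal/mol in the median, no further than a gap (0.2 kcal/mol); what is counted is what the change of medium does to a pair's gap, not the error of the continuum model. For this pair the gap's move is 0.6 kcal/mol: beyond the 0.5 kcal/mol that covers eight cases of ten; the 2-chlorophenyl member has the lower barrier in the gas phase; in the conductor-like model of acetonitrile the two are too close to call.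

How often such an estimate holds was counted on some computed cases of the class; for further cases it may hold less often.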